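Two molecules meet here, `[CH:6]#[N+:1][CH2-:5]` and `O=[N+]([O-])/[CH:7]=[CH:9]/C(F)(F)F`, and they can join in two orientations. The three-atom partner offers its ends C6 and C5, with N1 between them. The alkene offers C7, which bears the nitro group, and C9, which bears the trifluoromethyl group. On path 2 the new bonds are C6-C9 and C5-C7, and the ring that closes is `O=[N+]([O-])[C@H:7]1[CH2:5][N:1]=[CH:6][C@@H:9]1C(F)(F)F`. On path 1 the pairing is turned round: the new bonds are C6-C7 and C5-C9, and the ring is `O=[N+]([O-])[C@H:7]1[CH:6]=[N:1][CH2:5][C@@H:9]1C(F)(F)F`. Both products are five-membered rings with the same groups on neighbouring carbons; what differs is which end of the three-atom partner is joined to which alkene carbon. In both drawings the alkene bond between C7 and C9 drops to a single bond, and the triple bond between C6 and N1 drops to a double bond.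

What has to be known before anything is said about the fork? How far has each new bond come at its saddle point? Does one bond of a pair run ahead of the other? How does the charge sit on the two alkene carbons in each orientation? How high is each barrier, and how do the two products compare in energy?

A word on the measures is needed before the bonds are examined: the bond orders are of Wiberg's kind, in the IAO basis and the charges are IAO charges, at B3LYP-D3(BJ)/def2-SVP.

Take path 2. In the optimised saddle point C6-C9 has made 9% of its change in bond order at the transition state of path 2, and C5-C7 has made 5% of its change in bond order. Is that a difference worth the name between the two bonds? By the calculation's own criterion, at the transition state of path 2, C6-C9 and C5-C7 are about equally far along.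

Now path 1, with the same two questions. Here C6-C7 has made 15% of its change in bond order at the transition state of path 1, while C5-C9 has made 17% of its change in bond order. On the sequence, C5-C9 and C6-C7 are about equally far along at the transition state of path 1. As for where the saddle points lie along the way from reactants to ring, the transition state is early in both paths.

Next the charges, which are the other thing that a turned orientation can alter. On the three-atom partner, the two paths are about the same in the charge on C6 and the charge on C5, all at the transition state. The alkene carbons remain to be asked about. Path 2 shows C9 with a charge of -0.16 e at the transition state of path 2 and C7 with a charge of -0.13 e. Path 1 shows C7 with a charge of -0.09 e at the transition state of path 1 and C9 with a charge of -0.22 e.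

Only now do the energies come in, and a sceptic asks what kind they are and from where they are counted: what follows is electronic energy at ωB97M-V/def2-TZVP on geometries from B3LYP-D3(BJ)/def2-SVP in the gas phase wherever nothing else is named, with each barrier counted from the separated molecules.

Do the two rings differ in what is set free on closing them? For the two products, the reaction energy in electronic energy between the separate, relaxed molecules of the two sides at ωB97M-V/def2-TZVP//B3LYP-D3(BJ)/def2-SVP in the gas phase on path 2, -82.2 kcal/mol, and that on path 1, -82.2 kcal/mol, are about the same.

Then the barriers, from the common zero of the two free molecules. Computed for both orientations, from path 2 to path 1 the barrier in electronic energy above the separated molecules at ωB97M-V/def2-TZVP//B3LYP-D3(BJ)/def2-SVP in the gas phase goes up by 1.1 kcal/mol, from -5.6 kcal/mol to -4.5 kcal/mol. Both numbers carry a minus sign; they are counted from the separated molecules, as said above.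

How does the comparison look at the level at which the geometries themselves were optimised? There the barrier in electronic energy above the separated molecules at B3LYP-D3(BJ)/def2-SVP in the gas phase on path 1, -7.7 kcal/mol, is higher than that on path 2, -8.8 kcal/mol.

What is left is the verdict on the fork, taken from the barriers alone: path 2 is favoured over path 1, of the paths computed.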